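`C[C:9](=O)[O:1][C:5](N)=[C:8](C)C`

In the reactant, C9 carries a methyl group and a carbonyl oxygen, O1 links C9 to C5, C5 also bears an amino group, and C8 bears two methyl groups: `C[C:9](=O)[O:1][C:5](N)=[C:8](C)C>>C[C:9](=O)[C:8](C)(C)[C:5](N)=[O:1]`. A carbon-carbon bond forms, a carbon-oxygen bond breaks, a carbon-oxygen single bond becomes a double bond and a carbon-carbon double bond becomes a single bond: this step and the other members of its class, steps that start from one molecule, taken from a public data set and computed anew, share this pattern of bonds. For the class it counts which bonds change and which of them share an atom, nothing else in the molecule; no member has more than 10 non-hydrogen atoms.

The reactant is an enol ester: the acetyl group is attached through O1 to the alkene carbon C5, which holds both the amino nitrogen and the ester oxygen. C8, at the other end of the double bond, carries no hydrogen. C9 and C8 are unbonded in the reactant and are connected through O1 and C5, a path of three bonds. In the step, the C9-O1 bond breaks and the new C9-C8 bond forms. C5-O1 rises to a double bond, and C5-C8 drops to a single bond. At the saddle point, C9, O1, C5 and C8 make up a ring of four atoms. The product is a keto amide: C8 now bears the acetyl group, two methyl groups and C5, while C5 is the carbonyl carbon of a primary amide, with O1 as its carbonyl oxygen.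

In this class one molecule passes through the saddle point; level, geometries and harmonic frequencies: B3LYP-D3(BJ)/def2-SVP, gas phase; both barriers count from the minimum at the reactant end of the path. The energy that vibrations keep at absolute zero, the zero-point energy, differs between starting point and saddle point: that difference is added to the electronic barrier. For this step the calculation gives 30.3 kcal/mol in electronic energy and 29.4 kcal/mol with zero-point energy: its correction is -0.9 kcal/mol. Over 79 counted steps of the class: a median correction of -2.3 kcal/mol, -3.1 kcal/mol to -1.4 kcal/mol for four in five; this step's correction lies over that range. To estimate a further step of this class, take 2.3 kcal/mol off its electronic barrier and expect to be within 0.9 kcal/mol, as for at least four in five counted steps. Here: 28.0 kcal/mol with the median correction, 29.4 kcal/mol by the calculation: 1.4 kcal/mol apart, outside the margin.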